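The bromo member: `O=[C:7]=[CH:1]Br.FC(F)(F)[CH:9]=[O:5]>>O=[C:7]1[C@H:1](Br)[C@H:9](C(F)(F)F)[O:5]1`

The fluoro member: `O=[C:7]=[CH:1]F.FC(F)(F)[CH:9]=[O:5]>>O=[C:7]1[C@@H:1](F)[C@@H:9](C(F)(F)F)[O:5]1`

The two reactions shown share their class: either one, taken from left to right as drawn, is a [2+2] cycloaddition of a ketene with a carbonyl compound to a beta-lactone.

Apart from the handedness of the lactones, which is arbitrary, only one thing differs between the two drawings: the bromo member has a bromine atom where the fluoro member has a fluorine atom. Left-hand side of each member: two separate molecules, the halogen-bearing ketene, in which C1 is doubly bonded to C7, and an aldehyde whose carbonyl is C9 double-bonded to O5, with a trifluoromethyl group on C9. Right-hand side: one molecule, built on a four-membered ring of C1, C7, O5 and C9. Two bonds form, in both members alike: C1-C9 and C7-O5. Neither stands on the left-hand side. The double bond C1-C7 drops to a single bond, and C9-O5 drops to a single bond as well; both remain as ring bonds. So no link is cut outright, and the two molecules end up joined at two places. On the left-hand side the halogen sits on C1, and on the right-hand side on C1 again, now a ring atom bonded to C7 and C9. C1 is an atom whose bonds change, so the group stands on such an atom on both sides.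

Lower means further towards the negative; at 1.0 kcal/mol or less apart, two reaction energies are too close to call; the four numbers rest on the structures optimised in the gas phase; either member's reaction energy is a difference between the separate, relaxed molecules of the two sides: right-hand side less left-hand side; neither the kind of energy nor the level changes: each number is an electronic reaction energy at B3LYP-D3(BJ)/def2-SVP.

The reaction energies in the gas phase are -38.8 kcal/mol (the bromo member) and -48.4 kcal/mol (the fluoro member): the fluoro member is lower in reaction energy by 9.6 kcal/mol.

The bromo member has a reaction energy of -39.4 kcal/mol in a conductor-like polarizable continuum model of toluene, the fluoro member one of -48.9 kcal/mol; the difference comes to 9.5 kcal/mol, and the lower value belongs to the fluoro member.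

The difference, the fluoro member's reaction energy less the bromo member's, is what a formal exchange would cost or give: the fluoro member's reaction forwards together with the bromo member's backwards.

From the gas phase to the conductor-like model of toluene, -0.6 kcal/mol is the shift of the bromo member's reaction energy and -0.5 kcal/mol that of the fluoro member's; the difference reads -9.6 kcal/mol in the gas phase and -9.5 kcal/mol in the conductor-like model of toluene and so changes by 0.1 kcal/mol.

The count for this class covers 461 pairs built from 357 reactions: a reaction energy shifts by 0.2 kcal/mol in the median, a difference by 0.2 kcal/mol (sizes only); eight in ten differences change by 0.4 kcal/mol at most; ranking is possible in the gas phase for 393 pairs: in the conductor-like model of toluene the ranking comes out the same in 387, opposite in none, too close to call in 6; this pair was itself counted.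

For one more pair from the class, take the difference as it stands in the gas phase and use that value in the conductor-like model of toluene: eight pairs out of ten stay within 0.4 kcal/mol; in 387 of the 393 ranked pairs the lower member stays the same; for a single reaction energy the median shift, 0.2 kcal/mol, is not above the 0.2 kcal/mol by which a difference changes; the accuracy of the continuum model is not what these counts test.

The rule, applied to this pair, misses by 0.1 kcal/mol, within the 0.4 kcal/mol allowed; and the fluoro member keeps the lower reaction energy from the gas phase to the conductor-like model of toluene.

How often such an estimate holds was counted on some computed cases of the class; for further cases it may hold less often.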